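The reaction `CC(C)(C)[C:6]([CH:2]=[CH2:5])=[CH2:4].C[C:7]#[C:8]C#N>>CC(C)(C)[C:6]1=[CH:2][CH2:5][C:7](C)=[C:8](C#N)[CH2:4]1` places a tert-butyl group on C6, next to both C2 and C4, a methyl group on C7 and a cyano group on C8. C4 and C5 are the two methylene ends of the chain C4, C6, C2, C5, and C2 carries one hydrogen. As drawn, from left to right, this step is a Diels-Alder reaction with an alkyne as the dienophile. The bonds C5-C7 and C4-C8 form, and the product holds a six-membered ring. C2-C6 rises to a double bond, while C5-C2 and C6-C4 drop to single bonds, and the triple bond C7-C8 drops to a double bond.

From these structures the forecaster reasoned that the diene would be electron-rich with only alkyl groups on it. It thought that the cyano group would pull electron density out of the triple bond. The main interaction should then be donation from the diene to the alkyne. The methyl group on C7 should slightly deactivate the alkyne and add some cost at the forming C5-C7 bond. The forecaster expected the alkyne to bend strongly on the way up. The forecaster reasoned that two pi bonds would be broken for two sigma bonds formed. The forecaster expected the reaction to be exothermic because two strong carbon-carbon sigma bonds would be made while a pi bond of the alkyne and one of the diene would be lost.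

What follows is electronic energy at ωB97M-V/def2-TZVP on geometries from B3LYP-D3(BJ)/def2-SVP in the gas phase, with each barrier counted from the separated molecules, wherever nothing else is named. The reacting atoms form a ring of six atoms at the transition state. The calculation gives a 19.7 kcal/mol barrier at ωB97M-V/def2-TZVP//B3LYP-D3(BJ)/def2-SVP in the gas phase, in electronic energy, above the separated molecules. For the height of the saddle point, the blind forecast of 22.0 kcal/mol for the barrier in electronic energy above the separated molecules at ωB97M-V/def2-TZVP//B3LYP-D3(BJ)/def2-SVP in the gas phase proved 2.3 kcal/mol too high.

The separated molecules are one zero of the count. The two partners also form a complex, and this complex is a second zero. Here the climb comes out as a 24.4 kcal/mol barrier at ωB97M-V/def2-TZVP//B3LYP-D3(BJ)/def2-SVP in the gas phase, in electronic energy, above the complex of the two partners. The distance between the two zeros can be read off at the level of the geometries. Counted from the complex of the two partners the barrier in electronic energy at B3LYP-D3(BJ)/def2-SVP in the gas phase is 6.0 kcal/mol higher than counted from the separated molecules. One caution: in a basis of this size each partner borrows the other's basis functions once the two are close, which lowers the complex and the transition state by a few kcal/mol against the separated molecules (basis-set superposition).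

The same structures can also be carried through other levels of theory. One set of structures, the saddle point and the minima on both sides as optimised at B3LYP-D3(BJ)/def2-SVP, gives a barrier in electronic energy above the separated molecules in the gas phase of 13.6 kcal/mol at B3LYP-D3(BJ)/def2-SVP, 21.8 kcal/mol at B3LYP/6-31G(d), 13.7 kcal/mol at PBE0-D3(BJ)/def2-TZVP, 19.7 kcal/mol at ωB97X-D/6-311+G(d,p) and 19.7 kcal/mol at ωB97M-V/def2-TZVP. Three comparisons with the first of these values come next. First, set against B3LYP-D3(BJ)/def2-SVP, B3LYP/6-31G(d)//B3LYP-D3(BJ)/def2-SVP raises the barrier, counted from the separated molecules, by 8.2 kcal/mol; both barriers are in electronic energy in the gas phase. Next, set against B3LYP-D3(BJ)/def2-SVP, ωB97X-D/6-311+G(d,p)//B3LYP-D3(BJ)/def2-SVP raises the barrier, counted from the separated molecules, by 6.1 kcal/mol; both barriers are in electronic energy in the gas phase. Last, set against B3LYP-D3(BJ)/def2-SVP, PBE0-D3(BJ)/def2-TZVP//B3LYP-D3(BJ)/def2-SVP moves the barrier, counted from the separated molecules, by 0.1 kcal/mol: the two values count as about the same; both barriers are in electronic energy in the gas phase.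

The step leads to the product `CC1=C(C#N)CC(C(C)(C)C)=CC1`. The path closes with a reaction energy of -62.4 kcal/mol at ωB97M-V/def2-TZVP//B3LYP-D3(BJ)/def2-SVP in the gas phase, in electronic energy, between the minima at the two ends of the path. The step also has a reaction energy of -60.7 kcal/mol at B3LYP-D3(BJ)/def2-SVP in the gas phase, in electronic energy, between the minima at the two ends of the path. The two sides have a reaction energy of -67.1 kcal/mol at ωB97M-V/def2-TZVP//B3LYP-D3(BJ)/def2-SVP in the gas phase, in electronic energy, between the separate, relaxed molecules of the two sides. The blind forecast of -52.0 kcal/mol for the reaction energy in electronic energy between the separate, relaxed molecules of the two sides at ωB97M-V/def2-TZVP//B3LYP-D3(BJ)/def2-SVP in the gas phase proved 15.1 kcal/mol too high.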